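Groups stand on every side of the moving bond in the two molecules taken up here, case A `c1[cH:3][n:5](-[c:7]2[c:1](cc(N/C(=C3\C(Nc4c3ccc(c4)C(OC)=O)=O)c3ccccc3)c[cH:8]2)C)[c:6]([CH2:2]N(C)C)c1` and case B `c1[c:9](C(N)=[O:12])[c:18]([nH:10]c1-c1nc(N)ncc1)-[c:16]1[cH:15]c(cc[c:17]1[CH2:13]C)Cl`. Of the four atoms beside the axis of case A, C1 bears a methyl group, C8 bears a hydrogen, C6 bears a methylene carbon and C3 bears a hydrogen. Of the four atoms beside the axis of case B, C17 bears a methylene carbon, C15 bears a hydrogen, C9 bears an acyl carbon and N10 bears a hydrogen. The methylene carbon on C6 belongs to a dimethylaminomethyl arm, that on C17 to an ethyl group, and the acyl carbon on C9 to a primary carboxamide with oxygen O12. Read from the drawings, each axis joins a benzene ring to a pyrrole ring, and each benzene ring presents one substituted edge and one bare edge. The pyrrole differs in its point of attachment. In case A the axis leaves it at nitrogen, between two ring carbons; in case B it leaves at a carbon, between a ring nitrogen and a ring carbon. The step, each time, is the passage of two joined aromatic rings through a common plane. Which edge of one ring goes past which edge of the other is the question to hold in view. The energies and geometries were produced by the neural network potential OrbMol v2. Away from the axis, case A carries an amino nitrogen leading to an alkene, a phenyl ring and an oxindole ester; case B carries a chlorine and an aminopyrimidine. These molecules differ in more than the groups beside the axis. Case A comes first, with its pyrrole swinging past the benzene ring. At the saddle point C6 of case A faces C8 and C3 faces C1. At the transition state the twist of one ring against the other of case A comes to 2°; it is about 85° in the form it leaves and about 80° in the form it reaches. H2 sits on the methylene carbon of the arm, and H8 on C8. Where C6 of case A passes C8, the nearest approach is H2···H8 at 1.91 Å. Counting starts at the first minimum, in gas-phase electronic energy. The energy profile of case A contains a climb of 15.4 kcal/mol to the saddle point for case A. Each barrier comes from one starting conformer only. The second minimum of case A sits 1.2 kcal/mol above the first. Each molecule has a single computed saddle point here, and more may exist. Going through the plane brings C17 of case B past N10 and C15 past C9. In each case, then, every pairing sets a substituted atom against a hydrogen-bearing atom. The twist about C16-C18 of case B goes from about 80° in the form it leaves to 2° at the transition state and to about 65° in the form it reaches. The torsion C17-C16-C18-C9 of case B is 177° at the saddle point. H13 is a hydrogen of the ethyl methylene, and H10 is the hydrogen on N10. At the transition state, where C17 of case B meets N10, H13···H10 is down to 1.75 Å. H15 sits on C15. At the transition state, where C15 of case B meets C9, H15···O12 is down to 2.09 Å. The angle C16-C18-C9 of case B keeps the value 132° from start to end. C16-C18 of case B stays at 1.48 Å throughout. The potential was fitted to ωB97M-V with def2-TZVPD. The profile of case B then contains a 7.5 kcal/mol barrier for case B. The end of case B lies at 0.8 kcal/mol against the start, which counts as level. Case B passes over a barrier 7.9 kcal/mol lower than that of case A.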